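Groups at the reacting atoms come straight off the drawing: `O=[C:5]=[CH2:4].ClC=[C:1]=[O:8]>>O=[C:5]1[CH2:4]/[C:1](=C\Cl)[O:8]1`. In `[CH2:4]=[C:5]=O`, C4 is a methylene end: it carries two hydrogens and its double bond to C5. C5 is the central ketene carbon, with double bonds to C4 and to an unlabelled oxygen, and it carries no substituent. In `[O:8]=[C:1]=CCl`, C1 is the central carbon, double-bonded to O8 and to an unlabelled carbon. That unlabelled carbon bears the chlorine and one hydrogen. Note to later self: the chlorine sits next to a reacting atom, one bond out from C1, and on none of the four labelled atoms itself. O8 is a terminal oxygen with C1 as its sole neighbour.

As drawn, from left to right, this step is a [2+2] cycloaddition of two ketenes to a 4-alkylidene beta-lactone (the diketene type).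

Now the bookkeeping. Two bonds form, each between the two partners. C4-C1 forms: the methylene end of one ketene joins the central carbon of the other. C5-O8 forms: the central carbon of `[CH2:4]=[C:5]=O` joins the oxygen of `[O:8]=[C:1]=CCl`. C4-C5 drops to a single bond, and C1-O8 drops to a single bond. Each partner puts one of its two double bonds into the new ring: `[CH2:4]=[C:5]=O` its carbon-carbon one, `[O:8]=[C:1]=CCl` its carbon-oxygen one. The remaining double bonds stay as drawn: C5 holds on to its unlabelled oxygen, and C1 holds on to the carbon with the chlorine.

Walking round `O=[C:5]1[CH2:4]/[C:1](=C\Cl)[O:8]1`: C5 to C4 to C1 to O8 and back to C5, a four-membered ring of three carbons and one oxygen. C4 is now a ring methylene with its two hydrogens, flanked by the carbonyl carbon C5 and by C1. C1 has three neighbours: C4, O8 and, outside the ring, the doubly bonded carbon with the chlorine and the hydrogen. O8 links C1 and C5. The chlorine ends up on that exocyclic alkene carbon, one bond out of the ring.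

Counted from the complex of the two partners, the energies are electronic, at B3LYP-D3(BJ)/def2-SVP in the gas phase; how far a bond has come is measured by the share made of its change in Wiberg bond order from end to end of the path. This step's barrier is 16.9 kcal/mol and its reaction energy -29.2 kcal/mol. At the saddle point C4-C1 measures 1.63 Å (bond order 0.74) and C5-O8 measures 2.42 Å (bond order 0.14). There the two forming bonds have come 44% of their way on the mean; in its class, 251 steps computed alike, the median is 33% and eight of ten lie between 26% and 44%: this step lies at the upper edge of that span, within a point of its end. Halved at the median of their reaction energies, -30.8 kcal/mol, these steps show a median of 28% at the saddle points of the more downhill half and of 39% in the other half: in this class the bonds have come less far at the saddle points of the more downhill steps; this step is of the less downhill half. Three classes, computed alike and ordered by their median reaction energies, each with that median and, behind it, the median of how far the bonds have come at its saddle points: 1,461 steps of the kind a 1,3-dipolar cycloaddition of a nitrile oxide to an alkene: -34.6 kcal/mol, 26%; this step's own class, 251 steps: -30.8 kcal/mol, 33%; 90 steps of the kind a retro-Diels-Alder loss of an alkyne from a 7-oxanorbornadiene to a furan: +11.2 kcal/mol, 60%. Over the steps of this step's class the bond in C4-C1's place is the further along at the saddle point in 97 of every 100, the one in C5-O8's place in 0; in 3 the two are level or no call can be made; in this step C4-C1 is the further along. A next step of this step's class has 11 points to allow for around the class's median: eight of ten or more of its steps keep within that; less far the more downhill that next step is. At the more reliable ωB97M-V/def2-TZVP the median reaction energy for the 1,3-dipolar cycloaddition of a nitrile oxide to an alkene would be about -45 kcal/mol in place of -34.6 kcal/mol.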